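Start with what sits around the reacting atoms in `Fc1ccccc1[C@@H:9]([CH:6]=[CH2:7])[O:4][C:5]#[N:1]`. C9 is a carbon with three different neighbours besides its hydrogen: the fluorophenyl ring, the vinyl group made of C6 and C7, and the oxygen O4. O4 in turn carries the cyano carbon C5, which is triply bonded to the terminal nitrogen N1. C7 is the unsubstituted methylene end of the vinyl group. In the product `Fc1ccccc1/[CH:9]=[CH:6]\[CH2:7][N:1]=[C:5]=[O:4]` the nitrogen is attached to C7, the double bond stands between C9 and C6 next to the aryl ring, and the three atoms N1, C5 and O4 make up an isocyanate group.

The bookkeeping reads off the drawings. N1-C7 forms and O4-C9 breaks. C9-C6 rises to a double bond, while C6-C7 drops to a single bond. C5-O4 rises to a double bond, and N1-C5 goes from triple to double. The six atoms N1, C5, O4, C9, C6 and C7 make up the ring of six at the transition state.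

Three things are open. Where on the path does the top lie? How high is it? And do the bond to oxygen and the bond to nitrogen change as a pair or one by one?

Two conventions come in here: by bond order is meant the Wiberg bond order in the IAO basis, by charge the IAO charge. For the energies, the level is B3LYP-D3(BJ)/def2-SVP in the gas phase and the energies are given in electronic energy, unless something else is named; a barrier is counted from the minimum at the reactant end of the path.

Near the reactant end, the thing to look at is the gap between the nitrogen and the methylene carbon, next to the bond that holds the oxygen on the benzylic carbon: at 3% of the stretch of the path in which the bonds change the electronic energy at B3LYP-D3(BJ)/def2-SVP in the gas phase is 7.4 kcal/mol above the minimum at the reactant end of the path, with N1-C7 at 2.90 Å (bond order 0.02), O4-C9 at 1.61 Å (0.71).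

Next comes the position of the top, and the transition state lies at 32% of the stretch of the path in which the bonds change. For the height, the calculation gives a barrier in electronic energy above the minimum at the reactant end of the path at B3LYP-D3(BJ)/def2-SVP in the gas phase that comes to 13.3 kcal/mol. A single-point energy on the same geometry yields a barrier in electronic energy above the minimum at the reactant end of the path at ωB97M-V/def2-TZVP//B3LYP-D3(BJ)/def2-SVP in the gas phase that comes to 19.3 kcal/mol.

What about the sequence of the two bonds? Here along the path O4-C9 changes before N1-C7.

What remains is the product end, where the same two distances tell whether the nitrogen has arrived on its carbon and how much is left between the oxygen and the benzylic position: at 97% of the stretch of the path in which the bonds change the electronic energy at B3LYP-D3(BJ)/def2-SVP in the gas phase is 16.4 kcal/mol below the minimum at the reactant end of the path, with N1-C7 at 1.57 Å (bond order 0.85), O4-C9 at 2.71 Å (0.01).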